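`CC(C)(C)[C@@H:2](C)[C:5](=O)[CH:4]=[N+:3]=[N-:8]`

C2-C4 has to form. C2-C5 has to break, and C4-N3 breaks in the same step. C5-C4 rises to a double bond. N3-N8 goes from the double bond drawn in the reactant to the triple bond of the departing `N#N`. I write the step out: `CC(C)(C)[C@@H:2](C)[C:5](=O)[CH:4]=[N+:3]=[N-:8]>>CC(C)(C)[C@@H:2](C)[CH:4]=[C:5]=O.[N:3]#[N:8]`. C2 carries a methyl group and a tert-butyl group, and it moves from C5 to C4. C5 keeps its oxygen.

So there is one saddle point to place. How high does it stand? And which number do I call the barrier? I fix the convention now: energies are given in electronic energy at ωB97M-V/def2-TZVP//B3LYP-D3(BJ)/def2-SVP in the gas phase, unless something else is named, and a barrier is counted from the reactant at its lowest located minimum.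

I start from the bare electronic energy. This step has a barrier in electronic energy above the reactant at its lowest located minimum at ωB97M-V/def2-TZVP//B3LYP-D3(BJ)/def2-SVP in the gas phase that comes to 33.0 kcal/mol.

Now I add the zero-point term. I write down a barrier in electronic energy with zero-point energy above the reactant at its lowest located minimum at ωB97M-V/def2-TZVP//B3LYP-D3(BJ)/def2-SVP in the gas phase that comes to 29.3 kcal/mol.

I move one term on. Here the step has a barrier in enthalpy above the reactant at its lowest located minimum at ωB97M-V/def2-TZVP//B3LYP-D3(BJ)/def2-SVP in the gas phase that comes to 29.9 kcal/mol.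

I turn to one more term. The free energy of activation is the gap in Gibbs energy between the saddle point and the reactant, the quantity that enters a rate. I begin with the harmonic treatment at the gas-phase standard pressure, which gives a barrier in free energy (harmonic, 1 atm) above the reactant at its lowest located minimum at ωB97M-V/def2-TZVP//B3LYP-D3(BJ)/def2-SVP in the gas phase that comes to 28.1 kcal/mol. I treat the low modes differently and note a barrier in free energy (low modes after Grimme, 1 atm) above the reactant at its lowest located minimum at ωB97M-V/def2-TZVP//B3LYP-D3(BJ)/def2-SVP in the gas phase that comes to 28.4 kcal/mol.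

Next is the standard state. I take a barrier in free energy (harmonic, 1 M) above the reactant at its lowest located minimum at ωB97M-V/def2-TZVP//B3LYP-D3(BJ)/def2-SVP in the gas phase that comes to 28.1 kcal/mol. With the low modes treated too, I take a barrier in free energy (low modes after Grimme, 1 M) above the reactant at its lowest located minimum at ωB97M-V/def2-TZVP//B3LYP-D3(BJ)/def2-SVP in the gas phase that comes to 28.4 kcal/mol.

What do these corrections do at the level of the geometries themselves? I go through them one by one. Going from electronic energy to electronic energy with zero-point energy at B3LYP-D3(BJ)/def2-SVP in the gas phase lowers the barrier, counted from the reactant at its lowest located minimum, by 3.7 kcal/mol. Going from electronic energy to enthalpy at B3LYP-D3(BJ)/def2-SVP in the gas phase lowers the barrier, counted from the reactant at its lowest located minimum, by 3.0 kcal/mol. Going from electronic energy to free energy (harmonic, 1 atm) at B3LYP-D3(BJ)/def2-SVP in the gas phase lowers the barrier, counted from the reactant at its lowest located minimum, by 4.9 kcal/mol. Going from electronic energy to free energy (low modes after Grimme, 1 M) at B3LYP-D3(BJ)/def2-SVP in the gas phase lowers the barrier, counted from the reactant at its lowest located minimum, by 4.6 kcal/mol.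

That settles the kinds of energy. Now I keep the structures fixed and change the method. On the geometries optimised at B3LYP-D3(BJ)/def2-SVP, the saddle point's and those of the minima on both sides, the barrier in electronic energy above the reactant at its lowest located minimum in the gas phase comes to 42.9 kcal/mol at B3LYP-D3(BJ)/def2-SVP, 40.0 kcal/mol at B3LYP/6-31G(d), 47.7 kcal/mol at PBE0-D3(BJ)/def2-SVP, 42.3 kcal/mol at PBE0-D3(BJ)/def2-TZVP and 33.0 kcal/mol at ωB97M-V/def2-TZVP.

I note each move against the method of the geometries. Going from B3LYP-D3(BJ)/def2-SVP to B3LYP/6-31G(d)//B3LYP-D3(BJ)/def2-SVP, in electronic energy in the gas phase, lowers the barrier, counted from the reactant at its lowest located minimum, by 2.8 kcal/mol. Going from B3LYP-D3(BJ)/def2-SVP to PBE0-D3(BJ)/def2-SVP//B3LYP-D3(BJ)/def2-SVP, in electronic energy in the gas phase, raises the barrier, counted from the reactant at its lowest located minimum, by 4.8 kcal/mol. Going from B3LYP-D3(BJ)/def2-SVP to PBE0-D3(BJ)/def2-TZVP//B3LYP-D3(BJ)/def2-SVP, in electronic energy in the gas phase, moves the barrier, counted from the reactant at its lowest located minimum, by 0.6 kcal/mol, which counts as about the same.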